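Bonds to make and break, labels as in `[CH:3]#[N+:2][NH-:7].C[C:8](C)=[CH2:1]>>C[C:8]1(C)[NH:7][N:2]=[CH:3][CH2:1]1`.

The step drawn here, read from left to right, is a 1,3-dipolar cycloaddition of a nitrile imine to an alkene.

C3-C1 forms and N7-C8 forms: these are the two new bonds. Nothing breaks outright. Two drawn multiple bonds give up order: C3-N2 drops from a triple to a double bond, and C1-C8 drops from a double to a single bond.

Now the two molecules, atom by atom. The nitrile imine `[CH:3]#[N+:2][NH-:7]` is the bare parent, a chain of three heavy atoms with two hydrogens in all. C3 is the carbon end: it carries one hydrogen and its triple bond to N2. N2 is the middle atom, with no hydrogen and the formal plus charge. N7 is the nitrogen end, with one hydrogen and the formal minus charge. The alkene `[CH2:1]=[C:8](C)C` is isobutene. C1 is its methylene end, with two hydrogens. C8 is the other alkene carbon, with two methyl groups and no hydrogen.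

The labels fix which end meets which: the carbon end of the nitrile imine goes to the methylene end of the alkene, and the nitrogen end goes to the carbon with the two methyl groups.

The product `C[C:8]1(C)[CH2:1][CH:3]=[N:2][NH:7]1` has a new ring of five atoms and no formal charges. C8 now bears its two methyl groups, C1 and N7, and no multiple bond. C1 is a ring methylene between C8 and C3. C3 keeps its one hydrogen and N7 keeps its one hydrogen, and N2 is the ring nitrogen with the double bond to C3.

Both barriers count from the separated molecules, at B3LYP-D3(BJ)/def2-SVP, with geometries and harmonic frequencies of that level, as ideal gases at 298.15 K and 1 atm each; in this class two molecules meet at the saddle point.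

Added here are the changes in zero-point energy and thermal enthalpy and the entropy term, which is minus the temperature times the change in entropy.

This reaction's barrier: 5.9 kcal/mol in electronic energy, 18.0 kcal/mol in free energy; the correction is +12.1 kcal/mol.

By itself the entropy term is +11.5 kcal/mol: two molecules that moved freely are one unit at the saddle point, and that motion is now vibration.

Over 176 counted reactions of the class: a median of +13.2 kcal/mol, +12.5 kcal/mol to +14.3 kcal/mol for four in five; here it lies under that range.

Adding 13.2 kcal/mol to the electronic barrier of each of these reactions gave the one in free energy to within 1.1 kcal/mol in at least four cases in five: the margin to keep.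

Here: 5.9 kcal/mol plus 13.2 kcal/mol makes 19.1 kcal/mol, against 18.0 kcal/mol computed: 1.1 kcal/mol apart, inside the margin; the margin is the longer of that range's two sides from the median, so a reaction beyond the end nearer the median can still lie inside it.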